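In `C[Si](C)(C)O[C:3]1=[CH:6][CH2:7][O:1][S@@:2](=O)[CH2:9]1>>C[Si](C)(C)O[C:3]([CH:6]=[CH2:7])=[CH2:9].O=[S:2]=[O:1]`, a trimethylsilyloxy group sits on C3, one of the two alkene carbons of the reactant, and the other alkene carbon, C6, bears one hydrogen. The step drawn here, read from left to right, is a retro-hetero-Diels-Alder loss of sulfur dioxide from a sultine to a diene. The sultine is a six-membered ring, read round as C3, C6, C7, O1, S2 and C9. Two methylene groups flank the C3-C6 double bond: C7 carries the ring oxygen O1, and C9 is bonded directly to the sulfur atom S2. S2 stands between O1 and C9, bears a second oxygen outside the ring through a double bond, and is a stereocentre as drawn. The silicon atom bears three methyl groups and is joined to C3 through the oxygen of the silyloxy group; these atoms stay outside the list of bonds that change. Two single bonds of the ring break, C9-S2 between carbon and sulfur and C7-O1 between carbon and oxygen, and the ring opens into two molecules. The carbon chain C9, C3, C6, C7 departs as one piece of the ring, and S2 departs with both its oxygens. In the chain, C9-C3 rises to a double bond, C6-C7 rises to a double bond and C3-C6 drops to a single bond, which leaves C9 and C7 as methylene ends and the silyloxy group on C3. In the sulfur dioxide, O1-S2 rises to a double bond. At the saddle point the reacting atoms form a ring of six atoms, and the transition state is exo. On geometries from B3LYP-D3(BJ)/def2-SVP throughout: electronic energies in the gas phase, with barriers from the reactant at its lowest located minimum. -4.8 kcal/mol: by so much this step's barrier moves from B3LYP-D3(BJ)/def2-SVP, 18.6 kcal/mol, to B3LYP-D3(BJ)/def2-TZVP, 13.8 kcal/mol. For that change the class's median is -4.7 kcal/mol over 105 steps computed alike; eight of ten lie between -5.3 kcal/mol and -3.3 kcal/mol; this step lies inside that span. The barrier at B3LYP-D3(BJ)/def2-SVP with the class's median added came within 1.4 kcal/mol of the barrier at B3LYP-D3(BJ)/def2-TZVP in eight of ten or more of these steps: allow for as much on a next step of the class. On this step itself 18.6 kcal/mol with the median added gives 13.9 kcal/mol, 0.1 kcal/mol from the 13.8 kcal/mol at B3LYP-D3(BJ)/def2-TZVP: within that allowance; with nothing added the two barriers lie 4.8 kcal/mol apart; this step is one of the 105 steps counted.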